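`CC[C:6](CC)=[C:7]=O.[CH:8]#[CH:1]>>CC[C:6]1(CC)[C:7](=O)[CH:8]=[CH:1]1`

`O=[C:7]=[C:6](F)F.[CH:8]#[CH:1]>>O=[C:7]1[C:6](F)(F)[CH:1]=[CH:8]1`

The pair shown is made of two reactions of a single class: from left to right as drawn, a [2+2] cycloaddition of a ketene with an alkyne to a cyclobutenone each time.

The alkyne partner is the same in both reactions, and the ethyl member and the fluoro member change the same bonds. On the left-hand side of each stand two separate molecules: a ketene, with C6 doubly bonded to C7, and the alkyne, with C8 triply bonded to C1. The right-hand side is a single molecule, whose ring runs through C6, C7, C8 and C1. It has two bonds that the left-hand side lacks: C6-C1 and C7-C8. C6-C7 drops to a single bond, and C8-C1, triple on the left-hand side, stands double on the right-hand side. No bond is gone outright. The one change of group lies on C6: two ethyl groups in the ethyl member, two fluorine atoms in the fluoro member. On both sides these substituents sit directly on C6, an atom whose bonds change.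

The structures of reactants and products were optimised once, in the gas phase, and both media use them; for both members the reaction energy is taken between the separate, relaxed molecules of the two sides, right-hand side less left-hand side; only the medium changes; the reaction energies stay electronic and at B3LYP-D3(BJ)/def2-SVP; lower means further towards the negative; at 1.0 kcal/mol or less apart, two reaction energies are too close to call. The ethyl member has a reaction energy of -46.1 kcal/mol in the gas phase, the fluoro member one of -72.5 kcal/mol: the fluoro member is lower in reaction energy by 26.4 kcal/mol. The ethyl member's reaction energy in a conductor-like polarizable continuum model of acetonitrile amounts to -45.4 kcal/mol, the fluoro member's to -73.4 kcal/mol: a difference of 28.0 kcal/mol, and the fluoro member lies lower. Subtracting the ethyl member's reaction energy from the fluoro member's gives the energy of a formal exchange: the fluoro member's reaction forwards, the ethyl member's backwards. The shifts from the gas phase to the conductor-like model of acetonitrile are +0.7 kcal/mol (the ethyl member) and -0.9 kcal/mol (the fluoro member); with its sign, the difference is -26.4 kcal/mol before and -28.0 kcal/mol after the change, 1.6 kcal/mol apart. For this class the count runs over 63 pairs, which draw on 55 reactions: this change of medium shifts a reaction energy by 0.8 kcal/mol and the difference within a pair by 0.6 kcal/mol, median sizes; in eight pairs out of ten the difference changes by at most 1.8 kcal/mol; 57 pairs can be ranked in the gas phase, and in the conductor-like model of acetonitrile the ranking is unchanged in 54, reversed in none and lost, as too close, in 3; that count includes this pair. For one more pair from the class, carry the difference in the gas phase over unchanged; eight times out of ten the difference in the conductor-like model of acetonitrile lies within 1.8 kcal/mol of that; of the 57 ranked pairs the ranking survives in 54; for a single reaction energy the median shift is 0.8 kcal/mol, above the difference's 0.6 kcal/mol yet under two times that; the accuracy of the continuum model is not what these counts test. The rule, applied to this pair, misses by 1.6 kcal/mol, within the 1.8 kcal/mol allowed; in the gas phase as in the conductor-like model of acetonitrile, the lower reaction energy belongs to the fluoro member.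

How often such an estimate holds was counted on some computed cases of the class; for further cases it may hold less often.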